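Which bonds change in `[CH2:2]=[S+:9][O-:5].CCOC(=O)[C:3]#[CH:6]>>CCOC(=O)[C:3]1=[CH:6][O:5][S:9][CH2:2]1`, and how is the barrier of this step to be read for a further reaction of its class?

The ring of atoms in which the bonds change holds five atoms at the saddle point: C2, S9, O5, C6 and C3. As drawn, from left to right, this step is a 1,3-dipolar cycloaddition of a sulfine (a thiocarbonyl oxide) to an alkyne.

The sulfine is `[CH2:2]=[S+:9][O-:5]`, a chain of three atoms with S9 in the middle. One end of the chain, C2, is a methylene end with two hydrogens and a double bond to S9. S9 carries the formal positive charge and a single bond to O5. O5, the other end of the chain, carries the formal negative charge and has no further bond.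

The alkyne is `CCOC(=O)[C:3]#[CH:6]`, and its triple bond joins C3 to C6. C6 is the terminal carbon and bears one hydrogen. C3 bears the ethyl ester group, attached through the carbonyl carbon of that group. No bond of the ester group changes, and every hydrogen stays on its carbon.

Two bonds form, each between an end of the chain and a carbon of the alkyne. The methylene end C2 takes the ester-bearing carbon C3 in the new bond C2-C3, and the oxygen end O5 takes the hydrogen-bearing carbon C6 in the new bond O5-C6. C2-S9 drops to a single bond, and C3-C6 drops to a double bond. No atom leaves either molecule.

The product `CCOC(=O)[C:3]1=[CH:6][O:5][S:9][CH2:2]1` is one neutral ring, with S9 and O5 free of formal charge, a ring double bond carrying the ester group at C3 and the hydrogen at C6, and C2 as a methylene group between S9 and C3.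

Counted from the separated molecules; in this class two molecules meet at the saddle point; all at B3LYP-D3(BJ)/def2-SVP, geometries and harmonic frequencies too, as ideal gases at 298.15 K and 1 atm each. The Gibbs free energy of activation is the electronic barrier plus the changes in zero-point energy and thermal enthalpy, plus the entropy term, which is minus the temperature times the change in entropy. The barrier goes from 8.5 kcal/mol in electronic energy to 21.4 kcal/mol in free energy: by +12.9 kcal/mol. Two molecules become one unit at the saddle point, so free motion turns into vibration: the entropy term alone comes to +12.2 kcal/mol. In the 615 reactions counted for this class the median correction is +13.8 kcal/mol, four in five from +12.6 kcal/mol to +15.3 kcal/mol; here it lies inside that range. For a further reaction of the class: its electronic barrier plus 13.8 kcal/mol, margin 1.5 kcal/mol: enough in at least four of five counted reactions. For this reaction the sum is 22.3 kcal/mol, the computed barrier 21.4 kcal/mol: a gap of 0.9 kcal/mol, inside the margin. Oxidised sulfur needs a larger basis than def2-SVP. This step's electronic barrier is better taken from ωB97M-V/def2-TZVP, which on the same geometries gives 18.3 kcal/mol.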